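`C/[CH:1]=[N+:6](/C)[O-:5].C[C:4](C)=[CH:9]CC#N`

Bonds to make: C1-C4 and O5-C9, in the reaction `C/[CH:1]=[N+:6](/C)[O-:5].C[C:4](C)=[CH:9]CC#N>>C[C@@H:1]1[N:6](C)[O:5][C@@H:9](CC#N)[C:4]1(C)C`. As drawn, from left to right, this step is a 1,3-dipolar cycloaddition of a nitrone to an alkene.

I take the partners one at a time. In `C/[CH:1]=[N+:6](/C)[O-:5]`, C1 carries a methyl group and a hydrogen and is double-bonded to N6. N6 bears the positive charge and a methyl group. O5 is bonded to N6 and bears the negative charge. That gives me a three-atom unit, C1, N6 and O5, with C1 and O5 as its two ends. In `C[C:4](C)=[CH:9]CC#N`, C4 carries two methyl groups and is double-bonded to C9. C9 carries a hydrogen and the cyanomethyl group. The cyano group stays untouched in the drawing.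

Now the connections. C1 goes to C4. O5 goes to C9. Those two bonds form. C1-N6 drops to a single bond. C4-C9 drops to a single bond. In the drawn product the new ring has five atoms: C1, N6, O5, C9 and C4. The drawing fixes C1 and C9 as stereocentres, and C4 keeps both its methyl groups. The transition state in hand is endo, with the cyanomethyl group as the reference. Three things are open to me: where the transition state lies, how high it stands, and how it ranks as early or late.

For the path I fix the terms. Here the level is B3LYP-D3(BJ)/def2-SVP in the gas phase, energies are told in electronic energy and a barrier is measured from the complex of the two partners, save where something else is named. The bond orders are of Wiberg's kind, in the IAO basis and the charges are IAO charges.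

I begin on the reactant side of the stretch and look at C1-C4 and O5-C9. 4% of the way along the stretch of the path in which the bonds change, the electronic energy at B3LYP-D3(BJ)/def2-SVP in the gas phase lies 10.9 kcal/mol above the complex of the two partners; C1-C4 measures 2.76 Å (bond order 0.05), O5-C9 measures 2.50 Å (0.06).

I keep my eye on C1, C4, O5 and C9. Where does the transition state for these four atoms lie? The transition state comes at 48% of the stretch of the path in which the bonds change. How high is the saddle point where C1 meets C4 and O5 meets C9? The saddle point carries a barrier that comes to 22.7 kcal/mol in electronic energy above the complex of the two partners at B3LYP-D3(BJ)/def2-SVP in the gas phase. Beside it stands a barrier that comes to 27.0 kcal/mol in electronic energy above the complex of the two partners at ωB97M-V/def2-TZVP//B3LYP-D3(BJ)/def2-SVP in the gas phase. Is the transition state for C1-C4 and O5-C9 early or late? Early or late is judged here by the bond orders: on average the two forming bonds have come 39% of their way at the transition state (early under 40%, late over 60%), which makes it early; the place on the way, in per cent of the stretch, is a second measure. The path runs in one stage.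

I check C1-C4 and O5-C9 again, now at the other edge of the stretch. 98% of the way along the stretch of the path in which the bonds change, the electronic energy at B3LYP-D3(BJ)/def2-SVP in the gas phase lies 7.9 kcal/mol below the complex of the two partners; C1-C4 measures 1.64 Å (bond order 0.91), O5-C9 measures 1.55 Å (0.88). At 98% of that stretch the path is not yet at its end: the energy there lies 12.4 kcal/mol above the minimum at the product end of the path. The step carries a reaction energy that comes to -20.3 kcal/mol in electronic energy between the minima at the two ends of the path at B3LYP-D3(BJ)/def2-SVP in the gas phase.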